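`COC(=O)[N-:5][N+:6](C)=[CH2:2].Fc1cccc([C:8]#[CH:4])c1>>COC(=O)[N:5]1[N:6](C)[CH2:2][C:8](c2cccc(F)c2)=[CH:4]1`

`C[N+:6](=[CH2:2])[N-:5]C(=O)C(F)(F)F.Fc1cccc([C:8]#[CH:4])c1>>C[N:6]1[CH2:2][C:8](c2cccc(F)c2)=[CH:4][N:5]1C(=O)C(F)(F)F`

Each of the two reactions drawn here, read from left to right, is a 1,3-dipolar cycloaddition of an azomethine imine to an alkyne.

Both members share the alkyne and the core of the azomethine imine. The alkyne is terminal: C4 carries a hydrogen, and C8 carries a phenyl ring with a fluorine meta to the triple bond. In the azomethine imine, N6 carries a formal positive charge, a methyl group and a double bond to the methylene carbon C2, while N5, bonded to N6, carries a formal negative charge and a carbonyl group. In both members C2-C8 forms and N5-C4 forms, each a new single bond, and none of the drawn bonds breaks. C2-N6 drops to a single bond, and C8-C4, triple in the alkyne, becomes a double bond. The one changed group stands on the carbonyl carbon attached to N5. In the methoxy member this carbon carries a methoxy group; in the trifluoromethyl member it carries a trifluoromethyl group. The carbonyl carbon lies between either group and N5, so the group stands neither on a reacting atom nor next to one. Each product is a neutral five-membered ring with two adjacent nitrogens and one ring double bond. In it, N5 keeps its carbonyl group, N6 its methyl group and C8 its aryl ring.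

All barriers here are electronic energies from one level, B3LYP-D3(BJ)/def2-SVP; both members' barriers are counted from the separated molecules; no lower barrier is named where the two lie within 1.0 kcal/mol; no structure is optimised anew in the solvent model: the geometries are the gas-phase ones.

In the gas phase the barrier is 5.4 kcal/mol for the methoxy member and 7.1 kcal/mol for the trifluoromethyl member: the methoxy member has the lower barrier, by 1.7 kcal/mol.

The methoxy member comes to a barrier of 8.9 kcal/mol in a conductor-like polarizable continuum model of acetonitrile, the trifluoromethyl member to one of 11.1 kcal/mol; the methoxy member's is the lower by 2.2 kcal/mol.

Going from the gas phase to the conductor-like model of acetonitrile, the barrier of the methoxy member moves by +3.5 kcal/mol, that of the trifluoromethyl member by +4.0 kcal/mol; the gap, the trifluoromethyl member's barrier less the methoxy member's, goes from +1.7 kcal/mol to +2.2 kcal/mol: a move of 0.5 kcal/mol.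

Among 150 counted pairs that 171 reactions of the class form, 3.3 kcal/mol is the median size of a barrier's move and 0.6 kcal/mol that of a gap's; eight of ten gaps move by 1.2 kcal/mol or less; where the gap is called in the gas phase, in 104 pairs, the order holds in the conductor-like model of acetonitrile in 83, turns in none and is too close to call in 21; the class's count takes in this pair too.

Should a further pair of this class come up, the gap in the gas phase stands for the gap in the conductor-like model of acetonitrile, give or take 1.2 kcal/mol in eight cases of ten; the barriers themselves move at least twice as far: 3.3 kcal/mol in the median against 0.6 kcal/mol; these numbers leave aside how near the continuum model comes to the truth.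

With 0.5 kcal/mol, the move of this pair's gap lies within the allowance of 1.2 kcal/mol; the pair's order holds: the methoxy member has the lower barrier in the gas phase and in the conductor-like model of acetonitrile.

How often such an estimate holds was counted on some computed cases of the class; for further cases it may hold less often.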